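The groups at the reacting atoms can be read straight from the drawing, `CC/[CH:8]=[C:7](\Cl)[C:6](=[OH+])[CH:5]=[CH2:3]>>CC[C@@H:8]1[CH2:3][CH+:5][C:6](O)=[C:7]1Cl`: an ethyl group and a hydrogen on C8, a chlorine on C7, a protonated carbonyl group at C6, a hydrogen on C5, and two hydrogens on the methylene end C3. As drawn, from left to right, this step is a Nazarov cyclisation.

What is the reactant? It is an open-chain cation. The run of carbons C8, C7, C6, C5, C3 has the carbonyl carbon C6 in its middle and a carbon-carbon double bond on either side of that carbon: one joins C7 to C8, the other joins C3 to C5. The oxygen on C6 bears a hydrogen and the formal positive charge.

Which bonds change? The two ends of the run, C3 and C8, share no bond in the reactant, and C3-C8 forms. That is the only bond that forms, and no bond breaks. C3-C5 drops to a single bond. C7-C8 drops to a single bond as well.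

Does any atom or group change its place? The drawing shows none. Reactant and product are isomers, each a cation with a single positive charge, and the chlorine, the ethyl group and every hydrogen remain on the atoms that held them.

What is new in the product? A five-membered ring of carbons is new, closed by the C3-C8 bond. C8 is now a stereocentre, drawn with one defined configuration. The oxygen on C6 is a hydroxyl group, the formal positive charge stands on C5, and the one double bond of the ring has the hydroxyl group at one end and the chlorine at the other.

Both barriers are electronic energies in the gas phase, counted from the reactant at its lowest located minimum, on geometries from B3LYP-D3(BJ)/def2-SVP. Between B3LYP/def2-SVP and B3LYP-D3(BJ)/def2-SVP this step's barrier moves by -1.8 kcal/mol: from 23.1 kcal/mol to 21.3 kcal/mol. In its class, 130 steps computed alike, the same change comes to -1.5 kcal/mol in the median and to between -2.3 kcal/mol and -0.6 kcal/mol in eight of ten: this step lies inside that span. In eight of ten or more of these steps the class's median, added to the barrier at B3LYP/def2-SVP, gave the barrier at B3LYP-D3(BJ)/def2-SVP to within 0.9 kcal/mol: on a next step of the class computed alike allow for that much. This step's own sum, 21.6 kcal/mol, misses its barrier at B3LYP-D3(BJ)/def2-SVP by 0.3 kcal/mol: within the allowance; without the median added the miss is 1.8 kcal/mol; this step is itself among the 130 steps counted.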